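On seeing the structures the forecaster thought of a shift of the methoxy group from one end of a three-carbon unit to the other. The reactant is `C=[C:7]=[C:3](O)[CH:6](C)[O:4]C` and the product is `C=[C:7]([O:4]C)/[C:3](O)=[CH:6]\C`. In the reactant O4 is bonded to C6, a carbon that also bears a methyl group and a hydrogen; C3 bears the hydroxyl group; C7 is the middle carbon of the allene. In the product O4 is bonded to C7. Between the two drawings C6-O4 breaks and C7-O4 forms. C3-C6 rises to a double bond and C3-C7 drops to a single bond. The four reacting atoms C6, C3, C7 and O4 form a ring at the transition state.

The forecaster reasoned that a single oxygen bridging the two carbons of such a small ring would be geometrically and orbitally awkward, so that the barrier should be high. It reasoned further that the allene unit would have to bend to let the oxygen reach over. Against this the forecaster pictured charge separation at the transition state, with the methoxy oxygen expected to be partly negative and the three carbons expected to act like an allyl cation. The methyl group on C6 was thought to support positive charge at that carbon, and the hydroxyl group on C3 was thought to help to a smaller degree. The forecaster argued that these effects should bring the barrier down somewhat, and it expected the product to lie below the reactant. For the geometry the forecaster expected both carbon-oxygen distances to be stretched, and it expected the breaking one at C6 to be slightly the longer. The forecaster judged that the position of the transition state would be central.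

The geometry comes next. The saddle point of the calculation shows lengths of 2.03 Å for C6-O4 and 1.97 Å for C7-O4 at the transition state. For the electronic description, by bond order is meant the Wiberg bond order in the IAO basis, by charge the IAO charge, at B3LYP-D3(BJ)/def2-SVP on the data set's geometries. The two bonds to oxygen show a bond order of 0.44 for C6-O4 at the transition state and a bond order of 0.43 for C7-O4. The carbon skeleton of the ring has a bond order of 1.28 for C3-C6 and a bond order of 1.43 for C3-C7. On how far each bond to oxygen has come: C6-O4 has made 55% of its change in bond order, and C7-O4 has made 42% of its change in bond order. As a single figure for both, on average the two forming and breaking bonds stand at 49% of their change in bond order. The question of charge separation is addressed by three atoms: the calculation gives a charge of -0.46 e on O4, a charge of 0.05 e on C6 and a charge of 0.15 e on C7.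

The height of the saddle point is the remaining question, and a convention is needed: what follows is electronic energy at B3LYP-D3/TZVP in the gas phase wherever nothing else is named, with each barrier counted from the reactant as the data set optimised it on its own. The RGD1 data set gives the energies, at B3LYP-D3/TZVP; ours, on the set's geometries, are the bond orders and charges, at B3LYP-D3(BJ)/def2-SVP; the set assigned the saddle point to this reaction with a trained classifier, and it reports no path followed from it at a DFT level. The data set lists this step in the opposite direction: the side told here as the reactant is the one that it lists as the product, and the barrier told here is counted from the data set's own energies of the saddle point and of that side. For the shift of the methoxy group the calculation gives a 66.5 kcal/mol barrier in electronic energy at B3LYP-D3/TZVP in the gas phase (above the reactant as the data set optimised it on its own). Between the two sides it gives a -16.4 kcal/mol reaction energy in electronic energy at B3LYP-D3/TZVP in the gas phase (between the molecules of the two sides, each as the data set optimised it on its own). For the back reaction it gives a reverse barrier of 82.9 kcal/mol in electronic energy at B3LYP-D3/TZVP in the gas phase (above the product as the data set optimised it on its own).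

The verdicts can now be taken item by item. On the breaking bond: the blind forecast of 2.15 Å for C6-O4 at the transition state was 0.12 Å too long, which counts as a hit. On the forming bond: the forecast of 2.08 Å for C7-O4 was 0.11 Å too long, which counts as a hit. On the position of the saddle point: the blind forecast that the transition state would be central holds: the transition state is central. On the barrier: the blind forecast of 39.0 kcal/mol for the barrier in electronic energy at B3LYP-D3/TZVP in the gas phase (above the reactant as the data set optimised it on its own) was 27.5 kcal/mol too low.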